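`Clc1ccc([N:8]=[N+:6]=[N-:2])cc1.COC[CH:1]=[CH2:7]`

I start with the ring. Five atoms carry every change: C1, C7, N2, N6 and N8 form a ring of five atoms at the saddle point. Let me place them. The azide is `Clc1ccc([N:8]=[N+:6]=[N-:2])cc1`. N8 bears the chlorophenyl ring, N6 is the central nitrogen with the formal positive charge, N2 is the terminal nitrogen with the formal negative charge. The alkene is `COC[CH:1]=[CH2:7]`. C1 carries the methoxymethyl group, C7 is the methylene end.

Now I connect them. N8-C1 forms. N2-C7 forms. That makes two new bonds. C1-C7 drops to a single bond. N8-N6 drops to a single bond. What comes out is `COC[C@@H:1]1[N:8](c2ccc(Cl)cc2)[N:6]=[N:2][CH2:7]1`. I read it once around: C1 to N8, N8 to N6, N6 doubly bonded to N2, N2 to C7, C7 back to C1. The aryl nitrogen ends up next to the substituted carbon, and C1 is now a stereocentre. Good. The step is settled as a drawing.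

Next, the energy. The saddle point and the minima on both sides were optimised at B3LYP-D3(BJ)/def2-SVP; every other level is a single point on those structures. I need a convention, and I fix it now: unless something else is named, an energy here is an electronic energy at B3LYP-D3(BJ)/def2-SVP in the gas phase, and a barrier is counted from the separated molecules.

My questions are plain. How high is the barrier at the level of the geometries? What does each of the other levels give for the same saddle point? By how much does each one differ from the starting value, and in which direction?

I take the starting value. The optimisation level yields a barrier of 10.2 kcal/mol in electronic energy above the separated molecules at B3LYP-D3(BJ)/def2-SVP in the gas phase. That is my reference. Now the other levels, one name after another. I keep the small basis and take away the correction term in the name, and I get a barrier of 20.0 kcal/mol in electronic energy above the separated molecules at B3LYP/def2-SVP//B3LYP-D3(BJ)/def2-SVP in the gas phase. Then the triple-zeta levels. The next single point comes out as a barrier of 14.5 kcal/mol in electronic energy above the separated molecules at B3LYP-D3(BJ)/def2-TZVP//B3LYP-D3(BJ)/def2-SVP in the gas phase. The one after that has a barrier of 19.1 kcal/mol in electronic energy above the separated molecules at M06-2X/def2-TZVP//B3LYP-D3(BJ)/def2-SVP in the gas phase. Then I note a barrier of 13.9 kcal/mol in electronic energy above the separated molecules at PBE0-D3(BJ)/def2-TZVP//B3LYP-D3(BJ)/def2-SVP in the gas phase. The remaining level returns a barrier of 14.3 kcal/mol in electronic energy above the separated molecules at ωB97X-D/def2-SVP//B3LYP-D3(BJ)/def2-SVP in the gas phase.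

The reaction energy gets its own line. For the ring closure the calculation finds a reaction energy of -29.7 kcal/mol in electronic energy between the separate, relaxed molecules of the two sides at B3LYP-D3(BJ)/def2-SVP in the gas phase. Beside it I set a reaction energy of -29.0 kcal/mol in electronic energy between the separate, relaxed molecules of the two sides at M06-2X/def2-TZVP//B3LYP-D3(BJ)/def2-SVP in the gas phase.

Now the shifts against my reference, in the same order. In electronic energy in the gas phase, the change from B3LYP-D3(BJ)/def2-SVP to B3LYP/def2-SVP//B3LYP-D3(BJ)/def2-SVP raises the barrier, counted from the separated molecules, by 9.7 kcal/mol. In electronic energy in the gas phase, the change from B3LYP-D3(BJ)/def2-SVP to B3LYP-D3(BJ)/def2-TZVP//B3LYP-D3(BJ)/def2-SVP raises the barrier, counted from the separated molecules, by 4.3 kcal/mol. In electronic energy in the gas phase, the change from B3LYP-D3(BJ)/def2-SVP to M06-2X/def2-TZVP//B3LYP-D3(BJ)/def2-SVP raises the barrier, counted from the separated molecules, by 8.9 kcal/mol. In electronic energy in the gas phase, the change from B3LYP-D3(BJ)/def2-SVP to PBE0-D3(BJ)/def2-TZVP//B3LYP-D3(BJ)/def2-SVP raises the barrier, counted from the separated molecules, by 3.7 kcal/mol. In electronic energy in the gas phase, the change from B3LYP-D3(BJ)/def2-SVP to ωB97X-D/def2-SVP//B3LYP-D3(BJ)/def2-SVP raises the barrier, counted from the separated molecules, by 4.1 kcal/mol.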